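Student: How close can someone get to the transition state of this decarboxylation when all they have is the drawing?

Tutor: Let us begin with what the forecaster could see and what it could not. It had the structures, the list of bonds that change, the method and the medium. It had no number from the calculation. The reaction is `C=N[C:3](=[CH2:2])[CH:4](C)[C:7](=O)[OH:5]>>C=N/[C:3]([CH3:2])=[CH:4]\C.O=[C:7]=[O:5]`. The acid `C=N[C:3](=[CH2:2])[CH:4](C)[C:7](=O)[OH:5]` carries its carboxyl group on C4, and C4 is joined to C3, which bears the methylene end C2 and the imine nitrogen. Reading the drawing, H5 leaves O5, so O5-H5 breaks. The hydrogen arrives at the methylene carbon, where C2-H5 forms. The carboxyl carbon departs as carbon dioxide, and C4-C7 breaks. Within the skeleton, C3-C2 drops to a single bond and C4-C3 rises to a double bond, while in the departing carboxyl group O5-C7 rises to a double bond. The reacting atoms C2, C3, C4, C7, O5 and H5 make a ring of six.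

Now the forecast. The forecaster reasoned that the hydrogen transfer and the carbon-carbon cleavage would happen in the same step, so that no charged intermediate would be needed. It reasoned that the imine group and the methyl group on C4 would each help somewhat. The forecaster argued that a plain carboxylic acid has no strong internal electron sink, so the climb should stay costly. For the geometry, it expected the hydrogen to lie roughly midway between O5 and C2, with the oxygen-hydrogen distance stretched accordingly. The carbon-carbon bond was expected to be elongated a good deal, partly cleaved yet still interacting. The forecaster judged that bond making and bond breaking would be balanced, and that the carbon dioxide would only be starting to straighten. From that balance it guessed a central transition state.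

What does the calculation give? Start with geometry. In the starting acid it finds O5-H5 measuring 0.97 Å at the reactant end of the path and C4-C7 measuring 1.54 Å. The saddle point shows C2-H5 at 1.28 Å and O5-H5 at 1.39 Å and C4-C7 at 1.70 Å at the transition state. To say how far each bond has gone we need a convention: by bond order is meant the Wiberg bond order in the IAO basis, by charge the IAO charge, at B3LYP-D3(BJ)/def2-SVP. On that footing, C2-H5 has covered 55% of the way to its product bond order at the transition state, and O5-H5 has covered 63% of the way to its product bond order. For the bond to the carboxyl carbon, C4-C7 has covered 24% of the way to its product bond order. The calculation also finds that along the path C4-C7 lags behind O5-H5, and that along the path the bonds change in one stage. Over the whole set, on average the three forming and breaking bonds stand at 47% of their change in bond order at the transition state.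

Then the energies, which also need a convention: unless something else is named, an energy here is an electronic energy at M06-2X/def2-TZVP on geometries from B3LYP-D3(BJ)/def2-SVP in the gas phase, and a barrier is counted from the minimum at the reactant end of the path. The calculation gives a barrier of 31.3 kcal/mol in electronic energy above the minimum at the reactant end of the path at M06-2X/def2-TZVP//B3LYP-D3(BJ)/def2-SVP in the gas phase. For the whole step it gives a reaction energy of -11.4 kcal/mol in electronic energy between the minima at the two ends of the path at M06-2X/def2-TZVP//B3LYP-D3(BJ)/def2-SVP in the gas phase.

Now we can go through the guesses one at a time. On the oxygen-hydrogen distance: the blind forecast of 1.25 Å for O5-H5 at the transition state came out 0.14 Å too short, which counts as a hit. On the bond to the departing carbon dioxide: the forecast of 2.12 Å for C4-C7 came out 0.42 Å too long. On the height of the climb: the blind forecast of 36.0 kcal/mol for the barrier in electronic energy above the minimum at the reactant end of the path at M06-2X/def2-TZVP//B3LYP-D3(BJ)/def2-SVP in the gas phase came out 4.7 kcal/mol too high. On where the saddle point sits along the path: the blind forecast that the transition state would be central holds: the saddle point is central.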